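`[H]/N=[C:2](\[C:5](=C)O)[CH:6]1[O:1][CH2:7]1`

Student: How high is the barrier when this epoxide gives up formaldehyde, and what does the saddle point look like?

Tutor: Let me begin with somebody who saw only the drawings. On first sight the forecaster pictured a three-membered ring that would fall apart while the carbon skeleton beside it rearranged. The forecaster reasoned that C6 would have to give up both of its ring partners at once. It reasoned that stretching two strong single bonds on one carbon should cost much energy, and it thought that opening the small ring would repay only some of that cost. On that ground it expected a high barrier. The forecaster argued that the enol-bearing carbon could shift only once C6 had become short of electrons, so the new bond to C5 was expected to be long at the saddle point, with the breaking bond to O1 stretched past its normal length. The forecaster judged that the conversion as a whole would cost energy, and it concluded that the transition state should be late.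

Now the structures themselves. The reactant is `[H]/N=[C:2](\[C:5](=C)O)[CH:6]1[O:1][CH2:7]1`. C6 belongs to the epoxide ring with O1 and C7, and it also carries the imine carbon C2. C2 in turn carries C5, the carbon with the hydroxyl group and the terminal methylene. The products are `C=[C:5](O)[CH:6]=[C:2]=N` and `[O:1]=[CH2:7]`. Setting the two sides next to each other, C6-O1 breaks and C6-C7 breaks, which leaves O1 and C7 as formaldehyde. C2-C5 breaks and C6-C5 forms, so the group on C5 has changed its neighbour. In the products, C6 is drawn with a double bond to C2, and O1 with a double bond to C7, where the reactant has single ones.

What does the saddle point show for these four bonds? The calculation gives lengths of 1.78 Å for C6-C5 and 1.74 Å for C2-C5 and 1.59 Å for C6-C7 and 2.18 Å for C6-O1 at the transition state. To weigh the bonds against each other one needs a measure beyond distance: the bond orders are of Wiberg's kind, in the IAO basis and the charges are IAO charges, at B3LYP-D3(BJ)/def2-SVP on the data set's geometries. For the shifting group, the calculation finds C6-C5 with a bond order of 0.53 at the transition state and C2-C5 with a bond order of 0.54. On this pair: at the transition state, C6-C5 and C2-C5 are about equally far along. The two ring bonds differ from each other: the bond order of C6-O1 at the transition state, 0.23, is smaller than that of C6-C7, 0.81. In shares of change, C6-O1 has made 76% of its change in bond order at the transition state, and C6-C7 has made 16% of its change in bond order. Across all four, the four forming and breaking bonds have made 47% of their change in bond order on average. The charges at the opened ring come out as O1 with a charge of -0.56 e and C6 with a charge of -0.11 e.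

Next, the energies, and a word on their convention: what follows is electronic energy at B3LYP-D3/TZVP in the gas phase wherever nothing else is named, with each barrier counted from the reactant as the data set optimised it on its own. The saddle point and the energies, at B3LYP-D3/TZVP, come from the RGD1 data set, which assigned the saddle point to this reaction with a trained classifier and reports no path followed from it at a DFT level; ours, on the data set's geometries, are the bond orders and charges, at B3LYP-D3(BJ)/def2-SVP. For the climb the calculation gives a 74.0 kcal/mol barrier in electronic energy at B3LYP-D3/TZVP in the gas phase (above the reactant as the data set optimised it on its own). Between the two sides it gives a reaction energy of 7.5 kcal/mol in electronic energy at B3LYP-D3/TZVP in the gas phase (between the molecules of the two sides, each as the data set optimised it on its own). For the way back there is a reverse barrier in electronic energy at B3LYP-D3/TZVP in the gas phase (above the separate products, each as the data set optimised it on its own) that comes to 66.5 kcal/mol.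

That leaves the verdicts, item by item. On the barrier: the blind forecast of 62.0 kcal/mol for the barrier in electronic energy at B3LYP-D3/TZVP in the gas phase (above the reactant as the data set optimised it on its own) came out 12.0 kcal/mol too low. On the forming bond: the blind forecast of 2.15 Å for C6-C5 at the transition state came out 0.37 Å too long. On the breaking carbon-oxygen bond: the forecast of 2.05 Å for C6-O1 came out 0.13 Å too short, which counts as a hit. On the position of the saddle point: the blind forecast that the transition state would be late does not hold: this is a central transition state.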